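Study notes, one fragmentation step. The forecaster could see the structures, the list of bonds that change, the level and the medium. It could see no number of the calculation: no energy, no length, no bond order. The step as drawn:

`[H]/[N:5]=[CH:2]/[C:3](N)(CC(C)C)[CH3:6]>>[NH2+:5]=[CH-:2].CC(C)C[C:3](N)=[CH2:6]`

Reading it off, C3 is a quaternary carbon carrying four groups: an amino group, an isobutyl group, the methyl carbon C6 and the imine carbon C2. C2 is double-bonded to N5, and N5 carries one hydrogen. H6 is one of the hydrogens on C6. On the product side, C3 keeps its amino and isobutyl groups and is double-bonded to C6. The small fragment holds only C2 and N5, with C2 keeping its one hydrogen and N5 carrying two, drawn with a plus on N5 and a minus on C2. So the N5-H6 bond forms, C3-C2 breaks, C6-H6 breaks and C3-C6 rises to a double bond.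

The forecaster pictured C2 being expelled from C3 with H6 migrating from C6 to N5 in the same event. It reasoned that the cycle through these atoms should have poor orbital alignment. The forecaster judged that a carbon-carbon single bond and a carbon-hydrogen bond would be sacrificed for a nitrogen-hydrogen bond and a carbon-carbon pi bond. It thought the step should be strongly endothermic because one carbon would also end up divalent. It concluded that such a step should have a late, product-like transition state. The forecaster argued that nothing in the structure should offer a low-energy path, with no base to deliver the hydrogen and no leaving group. It expected a barrier well above the range of typical pericyclic steps. At the transition state it expected C3-C2 to be long and nearly broken and N5-H6 to be almost fully formed.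

Now to the energies. Energies are given in electronic energy at ωB97M-V/def2-TZVP//B3LYP-D3(BJ)/def2-SVP in the gas phase, unless something else is named, and a barrier is counted from the minimum at the reactant end of the path. The calculation puts the step at a reaction energy in electronic energy between the minima at the two ends of the path at ωB97M-V/def2-TZVP//B3LYP-D3(BJ)/def2-SVP in the gas phase that comes to 46.3 kcal/mol. For the climb itself, the computed value is a barrier in electronic energy above the minimum at the reactant end of the path at ωB97M-V/def2-TZVP//B3LYP-D3(BJ)/def2-SVP in the gas phase that comes to 73.4 kcal/mol. The blind forecast of 72.0 kcal/mol for the barrier in electronic energy above the minimum at the reactant end of the path at ωB97M-V/def2-TZVP//B3LYP-D3(BJ)/def2-SVP in the gas phase came out 1.4 kcal/mol too low, which counts as a hit. The path runs in one stage.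

Next comes the geometry of the saddle point, bond by bond. Start with the new partner of the moving hydrogen. The product end has N5-H6 measuring 1.03 Å at the product end of the path, and the saddle point has N5-H6 measuring 1.24 Å at the transition state. The forecast of 1.22 Å for N5-H6 came out 0.02 Å too short, which counts as a hit.

Now the carbon-carbon bond that breaks. The optimised reactant has C3-C2 measuring 1.53 Å at the reactant end of the path, and the optimised saddle point has C3-C2 measuring 2.38 Å at the transition state. The forecast of 2.20 Å for C3-C2 came out 0.18 Å too short.

The third length belongs to the old bond of the moving hydrogen. Here the structures give C6-H6 measuring 1.10 Å at the reactant end of the path and C6-H6 measuring 1.46 Å at the transition state.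

Bond orders and charges come next. Bond orders are Wiberg bond orders in the IAO basis and charges are IAO charges, at B3LYP-D3(BJ)/def2-SVP. The saddle point carries an N5-H6 bond order of 0.51 at the transition state, a C3-C2 bond order of 0.29 and a C6-H6 bond order of 0.38. Alongside these stands a C3-C6 bond order of 1.35. The bond order of C6-H6 at the transition state, 0.38, is larger than that of C3-C2, 0.29.

Atom by atom, C2 carries 0.04 e on C2 at the reactant end of the path and -0.25 e on C2 at the transition state. For N5 the two values are -0.43 e on N5 at the reactant end of the path and -0.32 e on N5 at the transition state. H6 has 0.12 e on H6 at the reactant end of the path and 0.22 e on H6 at the transition state.

How far has each bond come? N5-H6 has made 59% of its change in bond order, C3-C2 has made 70% of its change in bond order and C6-H6 has made 62% of its change in bond order. By this measure, N5-H6 is less far along than the almost fully formed bond that the forecaster expected. C6-H6 and N5-H6 are about equally far along at the transition state. On average the three forming and breaking bonds stand at 64% of their change in bond order at the transition state. The blind forecast that the transition state would be late holds: the transition state is late.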